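Which number is the barrier of this step, when one saddle point can be quoted in so many ways?

Let us walk there slowly, and look at the drawing first: `C/[CH:3]=[CH:7]/[CH:2]=[CH:4]/Cl.COCC[CH:9]=[O:8]>>COCC[C@H:9]1[C@@H:3](C)[CH:7]=[CH:2][C@@H:4](Cl)[O:8]1`. C3 carries a methyl group and C4 carries a chlorine. C9 is the carbonyl carbon of the aldehyde, with a methoxyethyl chain on it and O8 as its oxygen. Two bonds form, C3-C9 and C4-O8, so a six-membered ring closes. C7-C2 rises to a double bond, while C3-C7, C2-C4 and C9-O8 each drop to a single bond.

As drawn, from left to right, this step is a hetero-Diels-Alder reaction of a diene with a heterodienophile.

From these structures alone, what might one guess? The forecaster reasoned that an unactivated aldehyde would be a sluggish partner for a simple diene. It reasoned that the methyl group on C3 would help a little. It judged that the chlorine on C4 would do the diene no great service. The barrier was expected to stand above that of a comparable all-carbon case. For the energy of the whole step, the forecaster reasoned that the strong carbonyl pi bond would make the exchange less rewarding than in an all-carbon case. It expected chlorine and the ring oxygen on C4 to stabilise the product through lone-pair donation. The forecaster concluded that the step would be clearly exothermic but not dramatically so.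

One convention comes first: unless the sentence names something else, read every energy as electronic energy at ωB97M-V/def2-TZVP on geometries from B3LYP-D3(BJ)/def2-SVP in the gas phase and every barrier as measured from the separated molecules.

Take the barrier in its barest form: the calculation gives a 25.3 kcal/mol barrier above the separated molecules, in electronic energy at ωB97M-V/def2-TZVP//B3LYP-D3(BJ)/def2-SVP in the gas phase. The blind forecast of 27.0 kcal/mol for the barrier in electronic energy above the separated molecules at ωB97M-V/def2-TZVP//B3LYP-D3(BJ)/def2-SVP in the gas phase lies 1.7 kcal/mol over the calculated value and counts as a hit.

Now walk along the kinds of energy. Next stands a 27.5 kcal/mol barrier above the separated molecules, in electronic energy with zero-point energy at ωB97M-V/def2-TZVP//B3LYP-D3(BJ)/def2-SVP in the gas phase. Then comes a 26.5 kcal/mol barrier above the separated molecules, in enthalpy at ωB97M-V/def2-TZVP//B3LYP-D3(BJ)/def2-SVP in the gas phase. The climb comes out as a 41.0 kcal/mol barrier above the separated molecules, in free energy (harmonic, 1 atm) at ωB97M-V/def2-TZVP//B3LYP-D3(BJ)/def2-SVP in the gas phase. A different handling of the low modes yields a 41.8 kcal/mol barrier above the separated molecules, in free energy (low modes after Grimme, 1 atm) at ωB97M-V/def2-TZVP//B3LYP-D3(BJ)/def2-SVP in the gas phase.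

A free energy for dissolved species counts every molecule at a fixed reference concentration, and that reference is its standard state.

Moving to that reference brings a 39.1 kcal/mol barrier above the separated molecules, in free energy (harmonic, 1 M) at ωB97M-V/def2-TZVP//B3LYP-D3(BJ)/def2-SVP in the gas phase. The same move with the Grimme treatment brings a 39.9 kcal/mol barrier above the separated molecules, in free energy (low modes after Grimme, 1 M) at ωB97M-V/def2-TZVP//B3LYP-D3(BJ)/def2-SVP in the gas phase.

Now shift the start of the count: the two partners also form a complex, a minimum of its own. From there the saddle point shows a 27.7 kcal/mol barrier above the complex of the two partners, in electronic energy at ωB97M-V/def2-TZVP//B3LYP-D3(BJ)/def2-SVP in the gas phase. From the same start, the free energy of the Grimme treatment shows a 31.6 kcal/mol barrier above the complex of the two partners, in free energy (low modes after Grimme, 1 M) at ωB97M-V/def2-TZVP//B3LYP-D3(BJ)/def2-SVP in the gas phase.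

What about the geometry level? Counted from the complex of the two partners the barrier in electronic energy at B3LYP-D3(BJ)/def2-SVP in the gas phase is 4.2 kcal/mol higher than counted from the separated molecules. The depth of the complex is no sharp number here: in a double-zeta basis close partners borrow each other's basis functions, and that lowers both the complex and the transition state by a few kcal/mol against the separated molecules.

Where does the step lead? The path has a reaction energy of -25.1 kcal/mol between the minima at the two ends of the path, in electronic energy at B3LYP-D3(BJ)/def2-SVP in the gas phase. The same path shows a reaction energy of -26.3 kcal/mol between the minima at the two ends of the path, in electronic energy at ωB97M-V/def2-TZVP//B3LYP-D3(BJ)/def2-SVP in the gas phase. The two sides show a reaction energy of -28.7 kcal/mol between the separate, relaxed molecules of the two sides, in electronic energy at ωB97M-V/def2-TZVP//B3LYP-D3(BJ)/def2-SVP in the gas phase. The blind forecast of -16.0 kcal/mol for the reaction energy in electronic energy between the separate, relaxed molecules of the two sides at ωB97M-V/def2-TZVP//B3LYP-D3(BJ)/def2-SVP in the gas phase lies 12.7 kcal/mol over the calculated value.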